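Start with what the drawings show. The hydrogen member is `[CH2:4]=[CH:6][CH:1]=[CH2:9].FC[CH:2]=[O:5]>>FC[C@@H:2]1[CH2:4][CH:6]=[CH:1][CH2:9][O:5]1`: the plain diene `C=CC=C` meets the aldehyde `[O:5]=[CH:2]CF`, which carries a fluoromethyl group on its carbonyl carbon C2. The ethylthio member is `CCS/[CH:4]=[CH:6]/[CH:1]=[CH2:9].FC[CH:2]=[O:5]>>CCS[C@@H:4]1[CH:6]=[CH:1][CH2:9][O:5][C@H:2]1CF`, with the same aldehyde and the diene `[CH2:9]=[CH:1]/[CH:6]=[CH:4]/SCC`. The one change stands on C4: a hydrogen of the methylene end gives way to a sulfur bearing an ethyl group. C4 is itself a reacting atom: C4-C2 forms there, and C9-O5 forms at the other end of the diene. C2-O5, C4-C6 and C1-C9 drop to single bonds, C6-C1 rises to a double bond, and each product is a ring of six atoms with one oxygen in it.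

The forecaster reasoned that a sulfur on C4 would lend its lone pairs to the diene. The forecaster argued that the polarizable sulfur would help a transition state in which charge moves into the carbonyl. The forecaster expected the ethylthio member to have the lower barrier, and it guessed a size for the gap as well.

What follows is electronic energy at ωB97M-V/def2-TZVP on geometries from B3LYP-D3(BJ)/def2-SVP in the gas phase, with each barrier counted from the separated molecules, wherever nothing else is named. Each member's transition state is the exo one; the endo paths are not compared here. The blind forecast that the ethylthio member would have the lower barrier does not hold: the barrier in electronic energy above the separated molecules at ωB97M-V/def2-TZVP//B3LYP-D3(BJ)/def2-SVP in the gas phase for the ethylthio member, 25.6 kcal/mol, is higher than that for the hydrogen member, 24.0 kcal/mol. From one member to the other, the barrier in electronic energy above the separated molecules at ωB97M-V/def2-TZVP//B3LYP-D3(BJ)/def2-SVP in the gas phase of the ethylthio member lies 1.6 kcal/mol above that of the hydrogen member. The blind forecast of 4.0 kcal/mol for the gap by which the ethylthio member would lie below the other, both barriers taken in electronic energy above the separated molecules at ωB97M-V/def2-TZVP//B3LYP-D3(BJ)/def2-SVP in the gas phase, came out 5.6 kcal/mol too large.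

Now the transition states, one bond at a time. The charges are IAO charges and the bond orders are of Wiberg's kind, in the IAO basis, at B3LYP-D3(BJ)/def2-SVP. The group stands on C4, and the bond to ask about next is C4-C2: C4-C2 at the transition state of the hydrogen member, 2.05 Å, is shorter than that bond at the transition state of the ethylthio member, 2.14 Å. At the other end of the diene, C9-O5 at the transition state of the ethylthio member, 1.95 Å, is shorter than that bond at the transition state of the hydrogen member, 2.06 Å. Taking the two new bonds of the ethylthio member side by side, at the transition state of the ethylthio member, C4-C2 and C9-O5 are about equally far along. Along the path, the transition state is central in both members.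

The atoms of the carbonyl come next. At the oxygen, the charge on O5 at the transition state of the hydrogen member, -0.45 e, is more negative than that at the transition state of the ethylthio member, -0.41 e. The carbonyl carbon shows up as C2 with a charge of 0.15 e at the transition state of the hydrogen member, beside C2 with a charge of 0.13 e at the transition state of the ethylthio member. At the diene ends, the two members are about the same in the charge on C4 and the charge on C9, all at the transition state.

Now the end of the path, the finished ring. The reaction energy in electronic energy between the separate, relaxed molecules of the two sides at ωB97M-V/def2-TZVP//B3LYP-D3(BJ)/def2-SVP in the gas phase for the ethylthio member, -27.7 kcal/mol, is higher than that for the hydrogen member, -29.8 kcal/mol. Back to the barriers for one more look: the barrier in electronic energy above the separated molecules at B3LYP-D3(BJ)/def2-SVP in the gas phase for the hydrogen member, 18.1 kcal/mol, and that for the ethylthio member, 18.1 kcal/mol, are about the same.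

Does the barrier go with the C9-O5 distance at the transition state in this pair?

In this pair the lower barrier in electronic energy above the separated molecules at ωB97M-V/def2-TZVP//B3LYP-D3(BJ)/def2-SVP in the gas phase goes with the longer C9-O5 distance at the transition state.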